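`C[Si](C)(C)/[CH:1]=[CH:3]/[CH:4]=[CH2:6].N#C[C:9]#[CH:7]>>C[Si](C)(C)[C@H:1]1[CH:3]=[CH:4][CH2:6][C:9](C#N)=[CH:7]1`

`COB(OC)/[CH:1]=[CH:3]/[CH:4]=[CH2:6].N#C[C:9]#[CH:7]>>COB(OC)[C@@H:1]1[CH:3]=[CH:4][CH2:6][C:9](C#N)=[CH:7]1`

Taken from left to right as drawn, each of the two reactions is a Diels-Alder reaction with an alkyne as the dienophile.

The trimethylsilyl member and the dimethoxyboryl member share one left-hand partner, the alkyne with the triple bond C9-C7, which carries a cyano group on C9 and a hydrogen on C7. They also share the carbon chain of the diene beside it, C1, C3, C4 and C6, drawn with double bonds at C3-C1 and C6-C4 and with C6 as a methylene end. On the right-hand side of each member stands one molecule, built on a ring of six carbon atoms. Two bonds are present there that the left-hand side does not have: C6-C9 and C1-C7 form. C3-C1 drops to a single bond, and C6-C4 drops to a single bond. C4-C3 rises to a double bond. C9-C7 drops to a double bond, and the triple bond is gone. The one group that is changed stands on C1: a trimethylsilyl group, bonded through silicon, in the trimethylsilyl member, and a dimethoxyboryl group, bonded through boron, in the dimethoxyboryl member. On the left-hand side this group sits directly on C1, an end of the diene. On the right-hand side it sits on that same atom, now a ring carbon bonded to C3 and C7.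

Either member's reaction energy is a difference between the separate, relaxed molecules of the two sides: right-hand side less left-hand side; the reaction energies compared are electronic ones, from the single level B3LYP-D3(BJ)/def2-SVP; reactants and products keep their gas-phase structures, and the solvent model is applied to these in a single-point calculation; reaction energies are ranked with their signs, the more negative being the lower, and not ranked at 1.0 kcal/mol or less apart. The trimethylsilyl member's reaction energy in the gas phase amounts to -69.7 kcal/mol, the dimethoxyboryl member's to -65.1 kcal/mol; the two differ by 4.6 kcal/mol, with the trimethylsilyl member the lower. The reaction energies in a conductor-like polarizable continuum model of acetonitrile are -70.0 kcal/mol (the trimethylsilyl member) and -64.4 kcal/mol (the dimethoxyboryl member); the trimethylsilyl member's reaction energy is the lower of the two, by 5.6 kcal/mol. The difference, the dimethoxyboryl member's reaction energy less the trimethylsilyl member's, is what a formal exchange would cost or give: the dimethoxyboryl member's reaction forwards together with the trimethylsilyl member's backwards. The shifts from the gas phase to the conductor-like model of acetonitrile are -0.3 kcal/mol (the trimethylsilyl member) and +0.7 kcal/mol (the dimethoxyboryl member); the difference between the two changes by 1.0 kcal/mol, from +4.6 kcal/mol to +5.6 kcal/mol. From 157 reactions of this class 112 pairs were formed and counted: by size, reaction energies shift by 1.0 kcal/mol in the median and differences change by 0.4 kcal/mol; eight in ten differences change by no more than 0.9 kcal/mol; 92 pairs can be ranked in the gas phase, and in the conductor-like model of acetonitrile the ranking is unchanged in 84, reversed in none and lost, as too close, in 8; this pair was itself counted for the class. For a pair of the class that was not counted, no correction is applied: the difference in the gas phase is taken over in the conductor-like model of acetonitrile, and eight times out of ten that misses by 0.9 kcal/mol or less; in 84 of the 92 ranked pairs the lower member stays the same; one reaction energy alone shifts by 1.0 kcal/mol in the median, at least double the 0.4 kcal/mol of a difference; the accuracy of the continuum model is not what these counts test. Carried over unchanged, this pair's difference would be off by 1.0 kcal/mol, outside the 0.9 kcal/mol allowed; the ranking is the same both times: the trimethylsilyl member lies lower in the gas phase and in the conductor-like model of acetonitrile.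

How often such an estimate holds was counted on some computed cases of the class; for further cases it may hold less often.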